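`C[N+:4]([B-:8](Cl)(Cl)[CH2:3][CH:9]=[CH2:1])=[CH2:7]>>C[N:4]([B:8](Cl)Cl)[CH2:7][CH2:1][CH:9]=[CH2:3]`

`CC(C)(C)[N+:4]([B-:8](Cl)(Cl)[CH2:3][CH:9]=[CH2:1])=[CH2:7]>>CC(C)(C)[N:4]([B:8](Cl)Cl)[CH2:7][CH2:1][CH:9]=[CH2:3]`

The two reactions shown share their class: either one, taken from left to right as drawn, is a transfer of the allyl group from boron to the imine carbon within the adduct of an allylborane with an imine, over a ring of six, giving an aminoborane.

Same in both reactions, for my own reference: the left-hand side is one molecule, neutral overall, with N4 bonded to B8, a formal plus charge on N4 and a formal minus charge on B8. B8 carries two chlorines and the allyl chain, bonded through C3, with C9 in the middle, C1 at the end and a double bond between C9 and C1. N4 has a double bond to the methylene carbon C7.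

The right-hand side is an open-chain aminoborane. B8 is bonded to N4 and its two chlorines, and N4 bears a four-carbon chain in the order C7, C1, C9, C3, with a double bond between C9 and C3.

Bond changes, same for both members: C1-C7 forms and C3-B8 breaks. C9-C3 rises to a double bond. C1-C9 drops to a single bond. N4-C7 drops to a single bond. The formal charges on N4 and B8 are gone on the right-hand side.

The one changed group: methyl in the methyl member, tert-butyl in the tert-butyl member. On both sides it sits directly on N4, itself an atom whose bonds change, two bonds from C7 and from B8.

The same structures, optimised at B3LYP-D3(BJ)/def2-SVP, are used for both kinds of energy, and the harmonic frequencies come from that level; a difference of 1.0 kcal/mol or less is too close to call; above that, the lower reaction energy is the more negative or less positive one; what is compared throughout is the reaction energy at B3LYP-D3(BJ)/def2-SVP in the gas phase; a reaction energy is, for both members, the difference between the reactant and the product, each at its lowest located minimum, left-hand side subtracted from right-hand side; each free energy is that of ideal gases at 1 atm and 298.15 K.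

In electronic energy, -20.9 kcal/mol is computed as the reaction energy of the methyl member, -17.8 kcal/mol as that of the tert-butyl member, so that the methyl member lies 3.1 kcal/mol lower.

The methyl member's reaction energy in free energy amounts to -20.6 kcal/mol, the tert-butyl member's to -17.0 kcal/mol, so that the methyl member lies 3.6 kcal/mol lower.

The tert-butyl member's reaction energy less the methyl member's equals the energy of an exchange on paper, in which the tert-butyl member's reaction runs forwards and the methyl member's backwards.

Between electronic energy and free energy the shifts in reaction energy are +0.3 kcal/mol for the methyl member, +0.8 kcal/mol for the tert-butyl member; the difference reads +3.1 kcal/mol in electronic energy and +3.6 kcal/mol in free energy and so changes by 0.5 kcal/mol.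

For this class the count runs over 182 pairs, which draw on 134 reactions: signs aside, the median is 1.7 kcal/mol for a reaction energy's shift and 0.5 kcal/mol for a difference's change, and 0.9 kcal/mol bounds the change in eight pairs out of ten; for the 102 pairs that can be ranked in electronic energy, the ranking in free energy is the same in 87, reversed in none and too close to call in 15; this pair is one of the pairs counted for the class.

If a further pair from the class is to be judged, the difference in electronic energy serves as the estimate in free energy, to within 0.9 kcal/mol eight times out of ten; the lower member stays the lower in 87 of 102 pairs that can be ranked; single reaction energies are shifted at least twice as much, 1.7 kcal/mol against 0.5 kcal/mol in the median; the accuracy of the harmonic treatment is not what these counts test.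

Carried over unchanged, this pair's difference would be off by 0.5 kcal/mol, within the 0.9 kcal/mol allowed; in electronic energy as in free energy, the lower reaction energy belongs to the methyl member.

How often such an estimate holds was counted on some computed cases of the class; for further cases it may hold less often.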